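Seeing `C/C=[C:6](/C)[N:4]=[C:1]=[O:5]` beside `C/C=[C:6](/C)[O:5][C:1]#[N:4]`, the forecaster pictured the alkenyl carbon C6 sliding from the nitrogen to the oxygen of the isocyanate group. As drawn, C6-N4 breaks and C6-O5 forms, and the two bonds share the migrating atom. The labelled reaction is `C/C=[C:6](/C)[N:4]=[C:1]=[O:5]>>C/C=[C:6](/C)[O:5][C:1]#[N:4]`. N4 and O5 are both attached to C1, so the reacting atoms C6, N4, C1 and O5 close a ring of four atoms at the transition state.

The forecaster reasoned that such a four-centre migration would be costly. In the forecaster's view the migrating carbon would have to bind at once to two atoms that stand only one atom apart, with acute angles and poor overlap. The forecaster thought that the isocyanate group would have to bend sharply at its central carbon. It reasoned that the trigonal nature of the migrating carbon and some participation of the alkene could ease the bridging only slightly. The forecaster assumed that the cyanate would lie above the isocyanate in energy, and it inferred that the transition state should therefore look like the product. The forecaster expected a tight ring, in which the breaking bond to nitrogen would be stretched and the forming bond to oxygen would be the shorter of the two.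

The optimised saddle point is characterised by a single imaginary frequency of 643i cm-1. The geometry comes next, beginning with the new bond. The calculation places C6-O5 measuring 2.17 Å at the transition state, against C6-O5 measuring 1.42 Å at the product end of the path. On this distance, the blind forecast of 1.88 Å for C6-O5 at the transition state came out 0.29 Å too short. The bond to nitrogen starts with C6-N4 measuring 1.39 Å at the reactant end of the path, and the saddle point has C6-N4 measuring 2.51 Å at the transition state. The forecast of 1.98 Å for C6-N4 came out 0.53 Å too short.

How high does this structure lie? As a convention, what follows is electronic energy at ωB97M-V/def2-TZVP on geometries from B3LYP-D3(BJ)/def2-SVP in the gas phase wherever nothing else is named, with each barrier counted from the minimum at the reactant end of the path. The product is reached with a reaction energy of 28.3 kcal/mol in electronic energy between the minima at the two ends of the path at ωB97M-V/def2-TZVP//B3LYP-D3(BJ)/def2-SVP in the gas phase. The climb to the saddle point comes out as an 86.6 kcal/mol barrier in electronic energy above the minimum at the reactant end of the path at ωB97M-V/def2-TZVP//B3LYP-D3(BJ)/def2-SVP in the gas phase. For the height of the step, the blind forecast of 52.0 kcal/mol for the barrier in electronic energy above the minimum at the reactant end of the path at ωB97M-V/def2-TZVP//B3LYP-D3(BJ)/def2-SVP in the gas phase came out 34.6 kcal/mol too low.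

There remains the question of where on the path the saddle point stands, which the bond orders address. In this text by bond order is meant the Wiberg bond order in the IAO basis, by charge the IAO charge, at B3LYP-D3(BJ)/def2-SVP. The ring contains C6-O5 with a bond order of 0.17 at the transition state and C6-N4 with a bond order of 0.10. Within the migrating group's partner, the computed values are N4-C1 with a bond order of 2.28 and C1-O5 with a bond order of 1.38. Expressed as progress, C6-O5 has made 18% of its change in bond order, whereas C6-N4 has made 93% of its change in bond order. On average the two forming and breaking bonds stand at 55% of their change in bond order. Regarding the position of the saddle point along the path, the blind forecast that the transition state would be late does not hold: this is a central transition state.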